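`O=[N+]([O-])c1ccc([C@@H:4]2[CH2:2][C:1](C(F)(F)F)=[N:3]2)cc1>>O=[N+]([O-])c1ccc(/[CH:4]=[N:3]\[C:1](C(F)(F)F)=[CH2:2])cc1`

`CO[C@@H:4]1[CH2:2][C:1](C(F)(F)F)=[N:3]1>>CO/[CH:4]=[N:3]\[C:1](C(F)(F)F)=[CH2:2]`

The pair shown is made of two reactions of a single class: from left to right as drawn, a four-electron ring opening of a 1-azetine each time.

The single change between the two structures is the group on C4: a 4-nitrophenyl group in the 4-nitrophenyl member, a methoxy group in the methoxy member. On the left-hand side of each reaction stands a four-membered ring of three carbons and one nitrogen. Its atoms are C1, C2, C4 and N3, in that sequence around the ring, and C1 bears the trifluoromethyl group. On the right-hand side of each reaction stands an open chain, with the methylene carbon C2 at one end, then C1, then N3, and C4 at the other end. The bond that is gone is the same in both members: C2-C4 breaks. No new bond appears between atoms that were unconnected on the left-hand side. C2-C1 rises to a double bond. N3-C4 rises to a double bond. C1-N3 drops to a single bond. The changed group therefore stands directly on an atom whose bonds change, on each side of each reaction: on the left-hand side C4 is a ring atom and one end of the bond that breaks, and on the right-hand side C4 is the chain end, doubly bonded to N3. In the 4-nitrophenyl member a carbon of the benzene ring is bonded to C4, and the nitro group stands para to that carbon. In the methoxy member the oxygen is bonded to C4, and the methyl group stands on that oxygen.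

One definition serves both members: right-hand side less left-hand side, taken between the reactant and the product, each at its lowest located minimum; the four reaction energies are computed at B3LYP-D3(BJ)/def2-SVP for the gas phase; reaction energies are ranked with their signs, the more negative being the lower, and not ranked at 1.0 kcal/mol or less apart; the same structures, optimised at B3LYP-D3(BJ)/def2-SVP, are used for both kinds of energy, and the harmonic frequencies come from that level; free energy is meant at 298.15 K, with each molecule as an ideal gas at 1 atm.

In electronic energy the reaction energy of the 4-nitrophenyl member is -8.4 kcal/mol and that of the methoxy member -15.2 kcal/mol: a difference of 6.8 kcal/mol, and the methoxy member lies lower.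

The reaction energies in free energy are -8.6 kcal/mol (the 4-nitrophenyl member) and -15.3 kcal/mol (the methoxy member): a difference of 6.7 kcal/mol, and the methoxy member lies lower.

The difference, the methoxy member's reaction energy less the 4-nitrophenyl member's, is itself a reaction energy: that of a formal exchange, the methoxy member's reaction run forwards and the 4-nitrophenyl member's run backwards.

The 4-nitrophenyl member's reaction energy shifts by -0.2 kcal/mol between electronic energy and free energy; the methoxy member's shifts by -0.1 kcal/mol: the difference goes from -6.8 kcal/mol to -6.7 kcal/mol, a change of 0.1 kcal/mol.

The count for this class covers 313 pairs built from 264 reactions: 0.4 kcal/mol is the median size of a difference's change, 1.5 kcal/mol that of a reaction energy's shift; in eight pairs out of ten the change is 1.0 kcal/mol or less; 232 pairs can be ranked in electronic energy, and in free energy the ranking is unchanged in 198, reversed in none and lost, as too close, in 34; this pair was itself counted.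

On a further pair from this class, the difference in free energy can be put equal to the one in electronic energy, a rule that is off by 1.0 kcal/mol or less eight times out of ten; the ranking is kept in 198 of 232 ranked pairs; for a single reaction energy the median shift is 1.5 kcal/mol, two times the difference's 0.4 kcal/mol or more; the accuracy of the harmonic treatment is not what these counts test.

For this pair the rule is off by 0.1 kcal/mol, a miss within the 1.0 kcal/mol that covers eight pairs in ten; the methoxy member stays the lower member, in electronic energy and in free energy.

How often such an estimate holds was counted on some computed cases of the class; for further cases it may hold less often.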